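I start with the bonds in `C[C:7](/[CH:2]=[C:8](/c1cccc(C(F)(F)F)c1)[CH:9]=[CH2:4])=[C:1]=O>>C[C:7]1=[CH:2][C:8](c2cccc(C(F)(F)F)c2)=[CH:9][CH2:4][C:1]1=O`. One bond has to form: C1-C4. No bond breaks outright. I walk along the chain. C1 is the ketene carbon, double-bonded to oxygen and to C7. C7 carries a methyl group and links to C2. C2 links to C8, which carries a phenyl ring with a trifluoromethyl group. C8 links to C9, and C9 ends in the methylene carbon C4. Now the bookkeeping. C1-C7 drops to a single bond. C7-C2 rises to a double bond. C2-C8 drops to a single bond. C8-C9 rises to a double bond. C9-C4 drops to a single bond. The product carries a six-membered ring.

The step drawn here, read from left to right, is a six-electron ring closure of a dienylketene to a cyclohexa-2,4-dienone.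

How long is the new bond at the saddle point? The optimised structure has C1-C4 at 2.23 Å at the transition state and a single imaginary frequency of 457i cm-1. At the far end I find C1-C4 at 1.52 Å at the product end of the path.

How far has each bond come? The bond orders are of Wiberg's kind, in the IAO basis and the charges are IAO charges, at B3LYP-D3(BJ)/def2-SVP. C1-C4 has made 25% of its change in bond order at the transition state, and I read a bond order of 0.26 for C1-C4. Along the chain I note a bond order of 1.28 for C7-C2 and a bond order of 1.20 for C8-C9. Next come a bond order of 1.43 for C1-C7, a bond order of 1.50 for C2-C8 and a bond order of 1.64 for C9-C4.

What charge do the two ends of the new bond carry? I start from C1 with a charge of 0.44 e at the reactant end of the path, then reach C1 with a charge of 0.39 e at the transition state. At the other end I have C4 with a charge of -0.28 e at the reactant end of the path, then C4 with a charge of -0.32 e at the transition state.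

Where does the saddle point lie between the two ends? This is an early transition state. What is the shape of the path? The path runs in one stage.

Now the height. The level is ωB97X-D/def2-TZVP//B3LYP-D3(BJ)/def2-SVP in the gas phase and the energies are given in electronic energy with zero-point energy, unless something else is named; a barrier is counted from the minimum at the reactant end of the path. I arrive at a barrier of 9.9 kcal/mol in electronic energy with zero-point energy above the minimum at the reactant end of the path at ωB97X-D/def2-TZVP//B3LYP-D3(BJ)/def2-SVP in the gas phase. Where does the step end? I close with a reaction energy of -31.5 kcal/mol in electronic energy with zero-point energy between the minima at the two ends of the path at ωB97X-D/def2-TZVP//B3LYP-D3(BJ)/def2-SVP in the gas phase.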